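`CC(C)O[C:6](=[O:3])[CH:5]=[C:9]=[O:1].C[C:7]#[CH:10]>>CC(C)O[c:6]1[o:3][c:7](C)[cH:10][c:9](=[O:1])[cH:5]1`

`CC(C)O[C:6](=[O:3])[CH:5]=[C:9]=[O:1].Cl[C:7]#[CH:10]>>CC(C)O[c:6]1[o:3][c:7](Cl)[cH:10][c:9](=[O:1])[cH:5]1`

Each of the two reactions drawn here, read from left to right, is a [4+2] cycloaddition of an alpha-oxoketene with an alkyne to a 4H-pyran-4-one.

One swap separates the two drawings: the group on C7 of the alkyne is a methyl group in the methyl member and a chlorine atom in the chloro member. That makes the alkyne partner propyne in the methyl member and chloroethyne in the chloro member; C10 is its other carbon and carries a hydrogen. C7 gains a bond in the reaction. The changed group sits directly on that reacting atom. The oxoketene partner is shared: an isopropyl ester whose carbonyl carbon C6, doubly bonded to O3, is joined to C5, and C5 bears one hydrogen and is doubly bonded to the ketene carbon C9, with O1 as the ketene oxygen. Two bonds form in both members: O3-C7 and C9-C10. No bond breaks. O3-C6 and C5-C9 drop to single bonds, C7-C10 drops from a triple to a double bond, and C6-C5 gains double-bond character. The products are six-membered pyranone rings. In them O3 is the ring oxygen, C9 carries O1 as the ring ketone, C6 keeps the isopropoxy group, and C7 keeps its methyl group in the methyl member and its chlorine in the chloro member.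

Both kinds of energy are asked on one set of geometries, optimised at B3LYP-D3(BJ)/def2-SVP, with the harmonic frequencies from there; every barrier below is computed at B3LYP-D3(BJ)/def2-SVP in the gas phase; at 1.0 kcal/mol or less a gap counts as too close to call; the zero of both barriers is the separated molecules; to get the zero-point-corrected energy, the harmonic vibrations' zero-point energy is added to the electronic energy. In electronic energy the calculation gives 14.8 kcal/mol for the methyl member and 17.4 kcal/mol for the chloro member; the gap is 2.6 kcal/mol, and the lower barrier is the methyl member's. In the zero-point-corrected energy, the methyl member has a barrier of 15.7 kcal/mol and the chloro member one of 17.8 kcal/mol; between the two lies a gap of 2.1 kcal/mol, the methyl member being the lower. The barriers move by +0.9 kcal/mol for the methyl member and by +0.4 kcal/mol for the chloro member between electronic energy and the zero-point-corrected energy; the gap between the two, counted as the chloro member's barrier less the methyl member's, changes from +2.6 kcal/mol to +2.1 kcal/mol, by 0.5 kcal/mol. Taking the counted pairs of the class together, 299 pairs of 216 reactions, by size, the median move is 1.0 kcal/mol for a barrier and 0.1 kcal/mol for a gap, and eight gaps of ten move by 0.2 kcal/mol or less; 196 of the pairs have a gap that is called in electronic energy: in the zero-point-corrected energy the order is kept in 194 of these, turned round in none and too close to call in 2; this pair is among those counted. Should a further pair of this class come up, what the gap is in electronic energy serves as the estimate in the zero-point-corrected energy, and 0.2 kcal/mol is what eight of ten keep within; the barriers themselves move at least twice as far: 1.0 kcal/mol in the median against 0.1 kcal/mol; none of these numbers says how accurate the harmonic treatment is. The gap of this pair moves by 0.5 kcal/mol, which lies beyond the 0.2 kcal/mol of eight in ten; the methyl member has the lower barrier in electronic energy and in the zero-point-corrected energy alike: the order holds.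

How often such an estimate holds was counted on some computed cases of the class; for further cases it may hold less often.

Outside that comparison, on the same geometries, the more reliable ωB97M-V/def2-TZVP gives electronic barriers of 22.6 kcal/mol for the methyl member and 25.2 kcal/mol for the chloro member.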